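The path starts at its reactant end, where every bond stands as drawn on the left of this scheme: `[CH2:1]=[N+:4]=[N-:7].COC(=O)[C:2](CO)=[CH2:8]>>COC(=O)[C@:2]1(CO)[N:7]=[N:4][CH2:1][CH2:8]1`. The step drawn here, read from left to right, is a 1,3-dipolar cycloaddition of a diazo compound to an alkene.

Take the left side atom by atom. The diazo compound is diazomethane, `[CH2:1]=[N+:4]=[N-:7]`, a chain of three atoms. C1 carries two hydrogens and a double bond to N4; N4 bears the formal positive charge; N7, at the other end of the chain, bears the formal negative charge and is joined to N4 by a further double bond as drawn. The alkene is `COC(=O)[C:2](CO)=[CH2:8]`, with its double bond between C8 and C2. C8 is a methylene end with two hydrogens. C2 carries no hydrogen and bears two groups: a methyl ester, attached through its carbonyl carbon, and a hydroxymethyl group, attached through its methylene carbon. All the substituents at the reacting atoms of the alkene therefore sit on C2, and C1 on the other partner bears hydrogens alone.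

The labels fix which ends meet. C1 joins C8, so the two methylene carbons become neighbours; N7 joins C2, so the end nitrogen comes to rest on the carbon that holds the ester and the hydroxymethyl group. Two bonds form, C1-C8 and N7-C2. C1-N4 drops to a single bond, and C8-C2 drops to a single bond. N4 and N7 are drawn with a double bond on both sides of the scheme, and the formal charges of the left side are gone on the right.

The product is `COC(=O)[C@:2]1(CO)[N:7]=[N:4][CH2:1][CH2:8]1`, a five-membered ring that runs C2, N7, N4, C1, C8 and back to C2. The ester and the hydroxymethyl group remain on C2, which now has four different neighbours and is drawn as a stereocentre. Between the two ends lies the saddle point, where the reacting atoms form a ring of five atoms, with the ester's carbonyl group s-cis to the reacting double bond C8-C2. How far have C1-C8 and N7-C2 come at that point, and where does this place the step among its like?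

How far a bond has come means the share that it has made of its change in Wiberg bond order between the path's two ends; energies are electronic, at B3LYP-D3(BJ)/def2-SVP, in the gas phase, counted from the complex of the two partners. 11.9 kcal/mol up to the saddle point, -26.7 kcal/mol from end to end of the path. The saddle point has C1-C8 at 2.15 Å (bond order 0.39) and N7-C2 at 2.49 Å (bond order 0.19). There the two forming bonds have come 30% of their way on the mean; in its class, 657 steps computed alike, the median is 34% and eight of ten lie between 27% and 39%: this step lies inside that span. Halved at the median of their reaction energies, -23.3 kcal/mol, these steps show a median of 32% at the saddle points of the more downhill half and of 37% in the other half: in this class the bonds have come less far at the saddle points of the more downhill steps; this step is of the more downhill half. Three classes, computed alike and ordered by their median reaction energies, each with that median and, behind it, the median of how far the bonds have come at its saddle points: a 1,3-dipolar cycloaddition of a nitrile imine to an alkyne, 149 steps: -107.9 kcal/mol, 15%; this step's class, 657 steps: -23.3 kcal/mol, 34%; a [1,5]-sigmatropic hydrogen shift, 508 steps: -3.4 kcal/mol, 49%. Eight of ten or more of the steps of this step's class keep within 7 points of its median; allow for as much on a next step of the class; less far the more downhill that next step is. At the more reliable ωB97M-V/def2-TZVP the median reaction energy for this step's class would be about -31 kcal/mol in place of -23.3 kcal/mol.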